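Groups first, reading `Clc1ccc([C:4]2=[CH:6][C@H:8]([SiH3:1])[CH:5]=[CH:9]2)cc1>>Clc1ccc([C:4]2=[CH:9][C@@H:5]([SiH3:1])[CH:8]=[CH:6]2)cc1` from the left side. The silyl group Si1 sits on C8, and C8 also carries one hydrogen, so C8 is the one ring carbon with four single bonds. Its ring neighbours are C6 and C5, each with one hydrogen. The ring is five-membered, running C4, C6, C8, C5, C9, a cyclopentadiene ring with its double bonds drawn between C4 and C6 and between C5 and C9. C9 has one hydrogen as well. The chlorophenyl group sits on C4, two bonds from C8 through C6 and two bonds from C5 through C9. Its chlorine stands at the para position of the aryl ring and carries no label.

Where does Si1 end up? On the right side it sits on C5, the ring neighbour of C8. So Si1-C8 breaks and Si1-C5 forms. Each ring hydrogen stays on its carbon, and the chlorophenyl group stays on C4.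

Now follow the double bonds around the ring. C5 takes on silicon and ends with four single bonds, so C5-C9 drops to a single bond. C9 needs a new partner, and C9-C4 rises to a double bond. C4 has room for one double bond, so C4-C6 drops to a single bond. C6 pairs up with C8, which has given up silicon, and C8-C6 rises to a double bond. This is bookkeeping on the two drawings and says nothing on timing. Read without labels, the two sides have the same connectivity and differ in the stereo mark at the silicon-bearing carbon, so the right side is the mirror image of the left.

Energies are electronic, at B3LYP-D3(BJ)/def2-SVP; the barrier is counted from the minimum at the reactant end of the path; each number in a solvent rests on single points at the gas-phase geometries and is set against the gas phase; 0.5 kcal/mol or less counts as about the same. The path joins the structure with Si1 on C8 to the one with Si1 on C5. For this path the calculation finds a barrier of 14.3 kcal/mol in the gas phase. With the conductor-like model, acetonitrile lowers the barrier by 0.3 kcal/mol; toluene lowers it by 0.1 kcal/mol: both count as about the same as in the gas phase. With SMD, acetonitrile lowers the barrier by 0.2 kcal/mol; toluene leaves it unchanged to the tenth of a kcal/mol: both count as about the same as in the gas phase. For each solvent the two continuum models, the conductor-like one and SMD, give barriers within 0.5 kcal/mol of each other. Charges are IAO charges. The labelled atoms, as drawn, are Si1 and the ring carbons C4, C5, C6, C8 and C9: Si1-C8 breaks, Si1-C5 forms, C8-C6 rises to a double bond, C9-C4 rises to a double bond, C5-C9 drops to a single bond and C4-C6 drops to a single bond. Signs aside, the labelled atoms bear about as much charge at the transition state as at the reactant end of the path. In every 100 steps computed alike whose labelled atoms bear about as much charge, signs aside, at the transition state, acetonitrile in the conductor-like model lowers the barrier in 51, raises it in 16 and leaves it about the same in 33: this step belongs to the 33 with about the same barrier; in SMD acetonitrile leaves this step's barrier about the same.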